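`CC(=O)c1ccc([C:7]2=[C:3](C)[CH2:4][N:9]=[N:5][CH2:6]2)cc1`

The bonds to be broken are C4-N9 and C6-N5, and the bonds to be made are C4-C3, C7-C6 and N5-N9, each on a pair of atoms already joined: `CC(=O)c1ccc([C:7]2=[C:3](C)[CH2:4][N:9]=[N:5][CH2:6]2)cc1>>CC(=O)c1ccc([C:7]([C:3](C)=[CH2:4])=[CH2:6])cc1.[N:9]#[N:5]`.

The step drawn here, read from left to right, is a retro-Diels-Alder loss of dinitrogen from a 3,6-dihydropyridazine to a diene.

The reactant holds a six-membered ring of four carbons and two nitrogens. Going round it from C7, the atoms run C3, C4, N9, N5, C6 and back to C7. The ring has two double bonds as drawn: C3-C7 between two carbons and N5-N9 between the two nitrogens. Each nitrogen is tied to the rest of the ring by one single bond to a methylene carbon, N9 to C4 and N5 to C6. C4 and C6 carry two hydrogens each and no other group. Both substituents of the ring stand on the carbon-carbon double bond: C3 bears a methyl group, and C7 bears a benzene ring with an acetyl group in the para position. No bond in the methyl group, the benzene ring or the acetyl group changes in the drawing, and no hydrogen moves to another atom.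

C4-N9 breaks and C6-N5 breaks, which opens the ring at both carbon-nitrogen links. N5 and N9 leave as dinitrogen, joined by a triple bond and bound to no other atom. C4-C3 rises to a double bond, C7-C6 rises to a double bond, and C3-C7 drops to a single bond. The organic product is an open-chain diene with two new methylene ends, C4 on C3 and C6 on C7.

Gas phase, electronic energies, barriers from the reactant at its lowest located minimum; the geometries come from B3LYP-D3(BJ)/def2-SVP.

From B3LYP/def2-SVP to B3LYP-D3(BJ)/def2-SVP this step's barrier goes from 11.9 kcal/mol to 11.6 kcal/mol: by -0.3 kcal/mol.

Its class, 326 steps computed alike, has a median of -0.2 kcal/mol for that change, with eight of ten from -0.8 kcal/mol to +0.4 kcal/mol: this step lies inside that span.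

Between B3LYP/def2-SVP and B3LYP-D3(BJ)/def2-SVP the class's median move is small, -0.2 kcal/mol: on a next step of this class computed alike it is the allowance that counts: 0.6 kcal/mol around the barrier at B3LYP/def2-SVP with the median added, as in eight of ten or more of these steps.

Tried on this step: 11.7 kcal/mol expected, 11.6 kcal/mol found at B3LYP-D3(BJ)/def2-SVP: off by 0.1 kcal/mol, inside the allowance.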